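Question: which bonds change in this step, how high is its barrier, and where along the path does its transition state lie?

As drawn, the step is `CCOC(=O)[C:2](/[CH:3]=[CH:4]/COC[CH:9]=[CH2:7])=[CH2:8]>>CCOC(=O)[C:2]1=[CH:3][C@@H:4]2COC[C@@H:9]2[CH2:7][CH2:8]1`. The ethyl ester group sits on C2, and C2 carries the methylene end C8 through a double bond. C2 is joined by a single bond to C3, and C3 is doubly bonded to C4. From C4 a chain of a methylene group, the ether oxygen and a second methylene group runs to C9, and C9 is doubly bonded to the methylene end C7. Two bonds form, C4-C9 and C8-C7. C3-C2 rises to a double bond, while C4-C3, C2-C8 and C9-C7 each drop to a single bond. The product holds a six-membered carbocycle fused to a five-membered ring that contains the ether oxygen. At the saddle point of this path the ring fusion is cis.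

As drawn, from left to right, this step is an intramolecular Diels-Alder reaction.

The forecaster judged the alkene C9-C7 to be essentially unactivated. It reasoned that tether geometry would govern the barrier. A value near the unactivated intermolecular case would be expected, with an added cost for the short tether. The forecaster reasoned that closing the five-membered ring would be the constrained act. It expected C4-C9 to change before C8-C7 because C8 would be the free terminus. The transition state should lie central with both bonds partly formed, and the path should run in one stage without an intermediate.

Now to the calculation: here the level is B3LYP-D3(BJ)/def2-SVP in the gas phase, energies are told in electronic energy and a barrier is measured from the minimum at the reactant end of the path, save where something else is named. By bond order is meant the Wiberg bond order in the IAO basis, by charge the IAO charge.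

For the atom pairs C4, C9 and C8, C7, 2% of the way along the stretch of the path in which the bonds change, the electronic energy at B3LYP-D3(BJ)/def2-SVP in the gas phase lies 7.0 kcal/mol above the minimum at the reactant end of the path; C4-C9 measures 2.71 Å (bond order 0.05), C8-C7 measures 2.69 Å (0.07).

Where does the transition state lie? 42% of the stretch of the path in which the bonds change lies before the transition state.

The calculation gives a 20.0 kcal/mol barrier at ωB97M-V/def2-TZVP//B3LYP-D3(BJ)/def2-SVP in the gas phase, in electronic energy, above the minimum at the reactant end of the path. The path itself has a 14.8 kcal/mol barrier at B3LYP-D3(BJ)/def2-SVP in the gas phase, in electronic energy, above the minimum at the reactant end of the path. The blind forecast of 24.0 kcal/mol for the barrier in electronic energy above the minimum at the reactant end of the path at B3LYP-D3(BJ)/def2-SVP in the gas phase turned out 9.2 kcal/mol too high.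

As to the place of the saddle point, the blind forecast that the transition state would be central does not hold: the two forming bonds have made 32% of their change in bond order at the transition state, on average: by that measure (under 40% early, over 60% late) it is early; where it lies on the way, in per cent of the stretch, is another measure.

Do C4-C9 and C8-C7 change together or one after the other? C4-C9 is half changed at 58% of the stretch of the path in which the bonds change, and C8-C7 is half changed at 49% of that stretch. On the sequence of the two bonds, the blind forecast that C4-C9 would change before C8-C7 along the path has the numbers leaning against it: they put C8-C7 ahead, though not by enough on every measure for a firm call. The forecast that the path would run in one stage holds: the path runs in one stage.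

Once more at C4, C9 and C8, C7, 76% of the way along the stretch of the path in which the bonds change, the electronic energy at B3LYP-D3(BJ)/def2-SVP in the gas phase lies 6.9 kcal/mol below the minimum at the reactant end of the path; C4-C9 measures 2.02 Å (bond order 0.73), C8-C7 measures 1.75 Å (0.89).

The path goes on beyond the point at 76% of that stretch: the energy there is still 35.7 kcal/mol above the minimum at the product end of the path. The whole step comes to a reaction energy of -42.6 kcal/mol at B3LYP-D3(BJ)/def2-SVP in the gas phase, in electronic energy, between the minima at the two ends of the path.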